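`Cl[C:7]([CH:5]=[CH2:1])=[CH2:9].O=C(C(F)(F)F)[CH:6]=[CH2:3]`

Two bonds have to be made: C1-C6 forms and C9-C3 forms. No bond breaks outright. Let me place the atoms. The diene is `Cl[C:7]([CH:5]=[CH2:1])=[CH2:9]`. C1 and C9 are its two methylene ends. C5 and C7 are the inner carbons, and C7 bears the chlorine. The other molecule is `O=C(C(F)(F)F)[CH:6]=[CH2:3]`. Its alkene is C6-C3. C6 bears the trifluoroacetyl group and C3 is the methylene end.

Now the pairing. C1 goes to the substituted carbon C6. C9, next to the chlorine-bearing C7, goes to C3. Both links join the same two molecules, so a ring closes. Next the bonds inside. C1-C5 drops to a single bond. C7-C9 drops to a single bond. C6-C3 drops to a single bond. C5-C7 rises to a double bond. I write down the product: `O=C([C@@H:6]1[CH2:1][CH:5]=[C:7](Cl)[CH2:9][CH2:3]1)C(F)(F)F`, a cyclohexene with chlorine on its double bond and the ketone on C6.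

At the saddle point the reacting atoms form a ring of six. The approach is exo and the diene is s-cis.

That is the step. Now I need a convention for energies. For everything below, the level is B3LYP-D3(BJ)/def2-SVP in the gas phase and the energies are given in electronic energy, unless something else is named; a barrier is counted from the separated molecules. All structures were optimised there, the saddle point and the minima on both sides alike. The remaining levels are single points on those structures.

What is open? How high is the barrier at the geometry's own level? What do the two remaining levels give for it? By how much does each differ from the starting value, and in which direction?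

I take the barriers in one go: with the saddle point and the minima on both sides kept as optimised at B3LYP-D3(BJ)/def2-SVP, the barrier in electronic energy above the separated molecules in the gas phase comes to 5.9 kcal/mol at B3LYP-D3(BJ)/def2-SVP, 14.4 kcal/mol at B3LYP/def2-SVP and 10.5 kcal/mol at M06-2X/6-311+G(d,p).

Then the reaction energies. The geometry's own level gives a reaction energy of -47.5 kcal/mol in electronic energy between the separate, relaxed molecules of the two sides at B3LYP-D3(BJ)/def2-SVP in the gas phase. Next I find a reaction energy of -40.4 kcal/mol in electronic energy between the separate, relaxed molecules of the two sides at B3LYP/def2-SVP//B3LYP-D3(BJ)/def2-SVP in the gas phase. The third value is a reaction energy of -48.5 kcal/mol in electronic energy between the separate, relaxed molecules of the two sides at M06-2X/6-311+G(d,p)//B3LYP-D3(BJ)/def2-SVP in the gas phase.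

Now the shifts in the barrier, same order of levels. I note the first: in electronic energy in the gas phase, the change from B3LYP-D3(BJ)/def2-SVP to B3LYP/def2-SVP//B3LYP-D3(BJ)/def2-SVP raises the barrier, counted from the separated molecules, by 8.6 kcal/mol. And the second: in electronic energy in the gas phase, the change from B3LYP-D3(BJ)/def2-SVP to M06-2X/6-311+G(d,p)//B3LYP-D3(BJ)/def2-SVP raises the barrier, counted from the separated molecules, by 4.7 kcal/mol.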